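The reactant is an open chain: a carbon-carbon double bond that bears a methyl group and an amino group at one end, and at the other end a ketone carbonyl joined directly to a carboxylic acid group. The labelled reaction is `C/[C:7](N)=[CH:8]\[C:5](=[O:4])[C:2](=O)O>>C[C:7](N)([C:2](=O)O)[CH:8]=[C:5]=[O:4]`. In the product the acid group stands on the carbon with the methyl and amino groups, and a ketene unit ends the chain. One bond forms, C2-C7, and one bond breaks, C2-C5.

In e, and in the order reactant end of the path, transition state, product end, the labelled atoms bear these IAO charges, at B3LYP-D3(BJ)/def2-SVP: C2 0.49, 0.33, 0.50; C5 0.30, 0.36, 0.43; C8 -0.31, -0.41, -0.37; C7 0.19, 0.26, 0.12; O4 -0.43, -0.35, -0.28. C2 is the carbon of the carboxylic acid group, bonded to the ketone carbon in the reactant and to the amino-bearing carbon in the product; of the three places it is at the transition state that C2 is most negative: by 0.16 e against the reactant end of the path, by 0.17 e against the product end.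

Once more in the order reactant end of the path, transition state, product end, the bonds that change have these Wiberg orders (IAO basis, at B3LYP-D3(BJ)/def2-SVP): C2-C7 0.00, 0.26, 0.91; C2-C5 0.88, 0.38, 0.00; C5-C8 1.17, 1.54, 1.71; C5-O4 1.73, 1.83, 2.05; C7-C8 1.56, 1.04, 0.96. The bond C2-C5 links the acid group to the ketone carbon, and C2-C7 links it to the carbon that holds the methyl and amino groups; of the bonds that form or break, C2-C5, which breaks, has come furthest at the transition state, 57% of its change in bond order, and C2-C7, which forms, least, 29%. Over the bonds that form or break (C2-C7 and C2-C5), and not over those that only change their order, the synchronicity at the transition state comes to 0.67; at 1 all of them would have gone through the same share of their change in bond order. Reactant end of the path, transition state, product end: in that order, the sum of the Wiberg orders of the changing bonds that end at one atom: C2 (C2-C7 and C2-C5): 0.88, 0.64, 0.91, the transition state's the lowest of the three. Of every 100 labelled atoms, in the steps computed for this set as this one was, that have two or more changing bonds and are more negative at the transition state than at either end of the path, the sum of these bonds' orders is lowest at the transition state, by 0.10 or more against both ends, in 95, neither lowest nor highest by that much in 5, and highest in 0; C2 is one of the 95 with the lowest sum at the transition state. For this migration of the carboxylic acid group along the chain the calculation gives a 59.1 kcal/mol barrier in electronic energy above the minimum at the reactant end of the path at ωB97M-V/def2-TZVP//B3LYP-D3(BJ)/def2-SVP in the gas phase.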